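Start with what the forecaster had in hand, and what it lacked. It had the drawn structures, the list of bonds that change, and the method; it had no energy, no length, no bond order from the calculation. You are in the same position for the next few minutes, so look at the reactant `[H]/[N:3]=[C:4](\N)[CH:5](/C=C\N)[NH2:1]` with me.

C5 carries three things besides its hydrogen: the amino nitrogen N1 with H1 on it, an alkenyl arm ending in another amino group, and the amidine carbon C4. C4 in turn is doubly bonded to N3 and bears an amino group of its own. What has to happen? C5-C4 breaks, N1-H1 breaks, and N3-H1 forms. Two fragments come out of that: `[NH2+]=[C-:4][NH2:3]`, in which C4 keeps only two neighbours, both nitrogens, and the imine `[H]/[N:1]=[CH:5]/C=C\N`. Count the reacting atoms, H1, N1, C5, C4 and N3, and you have a ring of five at the transition state.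

How did the forecaster get from this to numbers? The forecaster reasoned that a hydrogen passed between two nitrogens across so small a ring would have to travel a bent line, and that this should cost energy. It reasoned further that leaving C4 as a two-coordinate carbon should be costly, although the two nitrogens next to it were expected to help. The conjugated arm on C5 was expected to give some support to the new imine. From these points the forecaster concluded that the barrier should be high. The forecaster also judged the step to be energy-consuming, and it inferred that the transition state should lie late. For the hydrogen, that meant to the forecaster that N1-H1 should be stretched beyond its normal length and that N3-H1 should already be rather short.

Now the calculation, one item at a time. A word on conventions: what follows is electronic energy at B3LYP-D3(BJ)/def2-SVP in the gas phase wherever nothing else is named, with each barrier counted from the minimum at the reactant end of the path. For the climb the optimised path has a barrier of 42.5 kcal/mol in electronic energy above the minimum at the reactant end of the path at B3LYP-D3(BJ)/def2-SVP in the gas phase. On that height, the blind forecast of 45.0 kcal/mol for the barrier in electronic energy above the minimum at the reactant end of the path at B3LYP-D3(BJ)/def2-SVP in the gas phase came out 2.5 kcal/mol too high.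

Where is the hydrogen at the top? Begin with the bond it is making. The saddle point has an N3-H1 distance of 1.09 Å at the transition state, and at the end of the journey the same pair shows an N3-H1 distance of 1.02 Å at the product end of the path. The blind forecast of 1.25 Å for N3-H1 at the transition state came out 0.16 Å too long.

And the bond it is leaving? It starts from an N1-H1 distance of 1.02 Å at the reactant end of the path, and the computed saddle point shows an N1-H1 distance of 1.67 Å at the transition state. For this second length, the forecast of 1.35 Å for N1-H1 came out 0.32 Å too short.

What about the carbon-carbon bond? You find a C5-C4 distance of 1.54 Å at the reactant end of the path and then a C5-C4 distance of 2.00 Å at the transition state.

Lengths are one way of asking how far things have gone; bond orders are another. Here the charges are IAO charges and the bond orders are of Wiberg's kind, in the IAO basis. Take the three bonds in turn: N3-H1 has made 80% of its change in bond order at the transition state, N1-H1 has made 82% of its change in bond order, and C5-C4 has made 50% of its change in bond order. Pooling them, on average the three forming and breaking bonds stand at 71% of their change in bond order. That brings you to the place of the saddle point along the path: the blind forecast that the transition state would be late holds: this is a late transition state.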